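The ring of atoms in which the bonds change can be read from the reaction as drawn: `c1ccc([N+:4](=[NH:3])[NH-:8])cc1.C[C:7]#[C:2]C>>C[C:7]1=[C:2](C)[NH:8][N:4](c2ccccc2)[NH:3]1`. The step drawn here, read from left to right, is a 1,3-dipolar cycloaddition of an azimine to an alkyne. At the saddle point the reacting atoms form a ring of five: N3, N4 and N8 from the azimine, C7 and C2 from the alkyne.

The azimine `[NH:3]=[N+:4]([NH-:8])c1ccccc1` is an open chain of three nitrogen atoms. Its central atom, N4, carries a phenyl group and a formal positive charge. N3, at one end of the chain, is joined to N4 by a double bond and bears one hydrogen. N8, at the other end, is joined to N4 by a single bond, bears one hydrogen and carries a formal negative charge. The alkyne `C[C:7]#[C:2]C` is a chain of four carbon atoms. C7 and C2 are its two inner atoms, joined by a triple bond, and each bears one methyl group and no hydrogen.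

The labels pair the ends of the two chains: N3 with C7, N8 with C2. Two bonds form, N3-C7 and N8-C2. N3-N4 drops to a single bond. C7-C2, a triple bond in the alkyne, is drawn as a double bond in the product. N4-N8 is drawn as a single bond on both sides of the arrow.

The product `C[C:7]1=[C:2](C)[NH:8][N:4](c2ccccc2)[NH:3]1` holds a new five-membered ring of three nitrogen and two carbon atoms, with no formal charge on any of them: N3 and N8 each bear one hydrogen and a bond to carbon, N4 bears the phenyl group, and C7 and C2, joined by the ring's double bond, each bear a methyl group.

In this class two molecules meet at the saddle point; level, geometries and harmonic frequencies: B3LYP-D3(BJ)/def2-SVP; ideal gases, 298.15 K, 1 atm each; barriers count from the separated molecules. A Gibbs free energy of activation adds to the electronic barrier the changes in zero-point energy, thermal enthalpy and, times minus the temperature, entropy. A correction of +13.0 kcal/mol leads from 19.3 kcal/mol in electronic energy to 32.3 kcal/mol in free energy. The entropy term alone comes to +12.7 kcal/mol: at the saddle point two molecules move as one unit, and free motion has turned into vibration. 338 reactions counted for the class: a median correction of +13.7 kcal/mol, four in five between +12.1 kcal/mol and +14.7 kcal/mol; here it lies inside that range. For a further reaction of the class: its electronic barrier plus 13.7 kcal/mol, margin 1.6 kcal/mol: enough in at least four of five counted reactions. Here: 33.0 kcal/mol by the sum, 32.3 kcal/mol by the calculation: 0.7 kcal/mol apart, inside the margin.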